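Which bonds have to be made and broken in `C/[N:6]=[C:2](\C1CC1)[CH-:7][N+:1]#[C:5]c1cccc(C#N)c1>>C[n:6]1[c:2](C2CC2)[cH:7][n:1][c:5]1-c1cccc(C#N)c1`?

The step drawn here, read from left to right, is a ring closure of a C-imidoyl nitrile ylide to an imidazole.

Read the left side along its chain. A methyl group stands on N6, and N6 is joined by a double bond to C2. C2 carries a cyclopropyl group and is joined by a single bond to C7. C7 carries one hydrogen and is joined by a single bond to N1, and N1 is joined by a triple bond to C5. C5 carries a benzene ring, which has a cyano group at its meta position. Where are the formal charges? The negative charge is drawn on C7, the positive charge on N1.

What has to be made? One new bond, C5-N6, which joins the two ends of that chain. What has to be broken? No bond is lost outright, and the two sides are isomers. The other changes in the drawing are changes of bond order. C2-N6 drops to a single bond. C7-C2 rises to a double bond. C5-N1 is drawn triple on the left and double on the right.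

What is new on the right? A five-membered ring, the imidazole, made up of N6, C2, C7, N1 and C5, with both formal charges gone. N6 now bears its methyl group and two ring bonds, and C5 bears its benzene ring and two ring bonds.

In this class one molecule passes through the saddle point; level, geometries and harmonic frequencies: B3LYP-D3(BJ)/def2-SVP; an ideal gas, 298.15 K, 1 atm; barriers count from the reactant at its lowest located minimum.

A free energy of activation holds more than the electronic barrier: the changes in zero-point energy and thermal enthalpy, and the entropy change times minus the temperature.

This step's correction, -0.2 kcal/mol, is the barrier in free energy, 1.4 kcal/mol, less the electronic barrier, 1.6 kcal/mol.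

In the 77 steps counted for this class the median correction is +0.6 kcal/mol, four in five from +0.1 kcal/mol to +1.2 kcal/mol; this step's correction lies under that range.

Adding 0.6 kcal/mol to the electronic barrier of each of these steps gave the one in free energy to within 0.6 kcal/mol in at least four cases in five: the margin to keep.

Checked on this step itself: 2.2 kcal/mol from the rule, 1.4 kcal/mol from the calculation, a distance of 0.8 kcal/mol, outside the margin.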